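The forecaster looked at `COC(=O)C[N+:5](=[CH2:6])[O-:7].COC(=O)[CH:3]=[CH2:9]>>COC(=O)C[N:5]1[CH2:6][CH2:9][C@@H:3](C(=O)OC)[O:7]1` and judged that the left-hand molecule should be the richer in electrons of the two. It reasoned that this should help the reaction electronically.

The step drawn here, read from left to right, is a 1,3-dipolar cycloaddition of a nitrone to an alkene.

Partner A is `[CH2:6]=[N+:5]([O-:7])CC(=O)OC`, which bears N5, C6 and O7, and partner B is `[CH2:9]=[CH:3]C(=O)OC`, which bears C3 and C9. In partner A, C6 carries two hydrogens and is double-bonded to N5. N5 also bears a methylene group that leads to an ester group, and it is single-bonded to O7. N5 carries the formal positive charge and O7 the formal negative charge. In partner B, C9 is the methylene end of the double bond and C3 bears the ester group. Each partner brings one end to each new bond: C6 and O7 come from partner A, C9 and C3 from partner B. Two bonds form, C6-C9 and O7-C3. In the drawn product C6-N5 and C9-C3 each drop to a single bond. That product is a five-membered ring of N5, C6, C9, C3 and O7, with the ester group kept on C3 and the methylene arm kept on N5.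

How high should the barrier be? The forecaster reasoned that the bare carbon C6 should also help. It argued that both partners carried ester groups that had to be brought together. It assumed that the cost of uniting two molecules was already paid in the complex used as reference. The forecaster concluded from these points that the climb from the complex should be of a definite, ordinary size for a step of two bonds.

What should the two forming bonds look like at the saddle point? The forecaster reasoned that C6-C9 should be the more advanced, since larger orbital coefficients would be involved there. It expected O7-C3 to trail. The forecaster argued that oxygen-carbon bonds would end up shorter in the product. It also thought that the carbon bearing the ester group should feel less electronic drive to bond to oxygen at an early stage.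

And the look of the saddle point as a whole? The forecaster pictured long bonds and reactant geometries that would stay close to their starting shapes. It judged that this should make the transition state early.

Now the climb. Here the level is ωB97M-V/def2-TZVP//B3LYP-D3(BJ)/def2-SVP in the gas phase, energies are told in free energy (low modes after Grimme, 1 atm) and a barrier is measured from the complex of the two partners, save where something else is named. The path computed for this step runs through the exo saddle point. The calculation gives a barrier of 14.1 kcal/mol at ωB97M-V/def2-TZVP//B3LYP-D3(BJ)/def2-SVP in the gas phase, in free energy (low modes after Grimme, 1 atm), above the complex of the two partners. The blind forecast of 17.0 kcal/mol for the barrier in free energy (low modes after Grimme, 1 atm) above the complex of the two partners at ωB97M-V/def2-TZVP//B3LYP-D3(BJ)/def2-SVP in the gas phase lies 2.9 kcal/mol over the calculated value. Past the saddle point comes a reaction energy of -23.9 kcal/mol at ωB97M-V/def2-TZVP//B3LYP-D3(BJ)/def2-SVP in the gas phase, in free energy (low modes after Grimme, 1 atm), between the minima at the two ends of the path.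

Next, the carbon-carbon bond. The optimised structure has C6-C9 at 2.07 Å at the transition state. The forecast of 2.20 Å for C6-C9 is 0.13 Å longer than the calculated value and counts as a hit. The path ends with C6-C9 at 1.54 Å at the product end of the path.

What of the carbon-oxygen bond? In the computed saddle point one finds O7-C3 at 2.27 Å at the transition state. The forecast of 2.40 Å for O7-C3 is 0.13 Å longer than the calculated value and counts as a hit. On the product side stands O7-C3 at 1.46 Å at the product end of the path.

By bond order is meant the Wiberg bond order in the IAO basis, by charge the IAO charge, at B3LYP-D3(BJ)/def2-SVP. With that in hand, how far have the bonds come? The saddle point carries C6-C9 with a bond order of 0.45 at the transition state and O7-C3 with a bond order of 0.27. Inside the partners it has C6-N5 with a bond order of 1.33, C9-C3 with a bond order of 1.49 and N5-O7 with a bond order of 1.25. C6-C9 has covered 44% of the way to its product bond order, and O7-C3 has covered 28% of the way to its product bond order. On average the two forming bonds stand at 36% of their change in bond order. The blind forecast that the transition state would be early holds: this is an early transition state.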